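`C/[C:6](C(=O)C(F)(F)F)=[S+:1]\[O-:5].FC(F)C[C:9]#[CH:2]`

Two bonds have to be made here, C6-C2 and O5-C9, and we write the step on the board as `C/[C:6](C(=O)C(F)(F)F)=[S+:1]\[O-:5].FC(F)C[C:9]#[CH:2]>>C[C@@:6]1(C(=O)C(F)(F)F)[S:1][O:5][C:9](CC(F)F)=[CH:2]1`. Two multiple bonds give something up in exchange: the double bond C6-S1 drops to a single bond, and C2-C9, a triple bond on the left, stands as a double bond on the right. S1-O5 is drawn as a single bond on both sides of the arrow.

Let us take the partners one at a time. In the left-hand partner, `C/[C:6](=[S+:1]\[O-:5])C(=O)C(F)(F)F`, C6 carries a methyl group and a trifluoroacetyl group and is double-bonded to S1, and S1 is bonded to O5. The alkyne, `[CH:2]#[C:9]CC(F)F`, has a terminal carbon C2 with one hydrogen and an inner carbon C9 that carries a difluoroethyl group. On the right stands `C[C@:6]1(C(=O)C(F)(F)F)[CH:2]=[C:9](CC(F)F)[O:5][S:1]1`, where C6 holds four single bonds. Following the bonds around, we go from C6 to S1, to O5, to C9, to C2 and back to C6. That makes a five-membered ring in the drawn product. There, C9 still carries the difluoroethyl group, C2 still has its hydrogen, and O5 is now bonded to C9.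

The step drawn here, read from left to right, is a 1,3-dipolar cycloaddition of a sulfine (a thiocarbonyl oxide) to an alkyne. This sulfine has two forms, and this step starts from the one with the larger group on carbon across from the oxygen; its barrier and reaction energy count from that form alone.

Now we follow the reaction along its path, from the reactant end to the product end. We fix our terms on the board: the setting, unless another is named: electronic energy, B3LYP-D3(BJ)/def2-SVP, the gas phase, with a barrier measured from the complex of the two partners. For the bonds, the bond orders are of Wiberg's kind, in the IAO basis. Our eyes stay on the four atoms C6, C2, O5 and C9. Once 4% of the stretch of the path in which the bonds change lies behind, the electronic energy at B3LYP-D3(BJ)/def2-SVP in the gas phase has come to 11.6 kcal/mol above the complex of the two partners; C6-C2 measures 2.57 Å (bond order 0.07), O5-C9 measures 2.55 Å (0.06).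

Where does the transition state lie along this stretch? The transition state is reached at 37% of the stretch of the path in which the bonds change. Is that transition state early or late? Early or late is judged here by the bond orders: on average the two forming bonds have come 31% of their way at the transition state (early under 40%, late over 60%), which makes it early; the place on the way, in per cent of the stretch, is a second measure. How high does the calculation place it? The climb comes out as a 20.6 kcal/mol barrier at B3LYP-D3(BJ)/def2-SVP in the gas phase, in electronic energy, above the complex of the two partners. Beside it stands a 28.8 kcal/mol barrier at ωB97M-V/def2-TZVP//B3LYP-D3(BJ)/def2-SVP in the gas phase, in electronic energy, above the complex of the two partners. The path runs in one stage.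

We return to C6-C2 and O5-C9. Once 76% of the stretch of the path in which the bonds change lies behind, the electronic energy at B3LYP-D3(BJ)/def2-SVP in the gas phase has come to 10.7 kcal/mol below the complex of the two partners; C6-C2 measures 1.71 Å (bond order 0.88), O5-C9 measures 1.75 Å (0.78). From the point at 76% of that stretch the energy has 39.6 kcal/mol yet to fall to the minimum at the product end of the path. For the whole step the calculation finds a reaction energy of -50.3 kcal/mol at B3LYP-D3(BJ)/def2-SVP in the gas phase, in electronic energy, between the minima at the two ends of the path. Oxidised sulfur needs a larger basis than def2-SVP. With the geometries unchanged, a better level, ωB97M-V/def2-TZVP, gives this step a reaction energy of -44.3 kcal/mol.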